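`c1ccc(Cc2onc3c2[C:1](=[O:6])CCC3)cc1.[FeH2:4]<-1<-2(<-[P](C(C)C)(C(C)C)CC[NH:8]1CC[P:3]2(C(C)C)C(C)C)<-[C-]#[O+]`

The hydrides H4a and H4b sit directly on Fe4, beside the carbonyl ligand, the nitrogen N8 and the phosphorus atoms of the pincer, P3 among them. N8 carries H8, and its two ethylene links lead out to the phosphorus atoms, which gives the ligand its two five-membered chelate rings on Fe4. The partner is a ketone: an isoxazole with a benzyl group on the carbon next to its ring oxygen, fused to a six-membered ring that holds the carbonyl carbon C1 and its oxygen O6. Here is the whole step, the iron dihydride and the isoxazole ketone on the left, the iron cation and the alkoxide on the right: `c1ccc(Cc2onc3c2[C:1](=[O:6])CCC3)cc1.[FeH2:4]<-1<-2(<-[P](C(C)C)(C(C)C)CC[NH:8]1CC[P:3]2(C(C)C)C(C)C)<-[C-]#[O+]>>[FeH+:4]<-1<-2(<-[NH:8](CC[P:3]2(C(C)C)C(C)C)CC[P]1(C(C)C)C(C)C)<-[C-]#[O+].c1ccc(Cc2onc3c2[C@@H:1]([O-:6])CCC3)cc1`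

What happens here is the shift of a hydride from a pincer complex of iron to a carbonyl group, as far as the ion pair. In the starting complex Fe4 bears carbon monoxide and an amine pincer with two diisopropylphosphino arms. Behind the energies and coordinates stands a neural network potential named OrbMol v2. In the drawing C1-H4a forms, and Fe4-H4a breaks. In the drawn product O6 carries the negative charge, Fe4 carries the positive one, and C1 has become a stereocentre bearing the former H4a.

The drawing leaves a few things open. Do the partners meet before H4a moves? How far has H4a travelled at the transition state, and is H8 already reaching for O6 there? Does H4a really part from Fe4 after the step, and do the ions separate? Which spin state is in play?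

Take the form before the step first. The two drawn molecules form one complex at the start. No bond lengths are given for the start and the end, as too few were checked.

Now the saddle point, with H4a between its old and new partners. C1-H4a stands at 1.55 Å at the saddle point, and at the saddle point Fe4-H4a is 1.66 Å. On the other side of the ketone, the pair to watch is O6 and H8. O6···H8 reads 1.84 Å in the transition structure, while at the transition state N8-H8 is 1.03 Å. O6-C1 comes to 1.26 Å at the saddle. Then the atoms that stay on the metal throughout. At the saddle point Fe4-H4b reads 1.54 Å. Fe4-N8 is 2.07 Å at the saddle point, and Fe4-P3 is 2.22 Å in the transition state.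

Last comes the geometry after the step, with the cation and the alkoxide as drawn. At the end H8 is still on N8 and holds O6, and the two ions lie together as a pair. At the end H4a still bridges to Fe4, although the drawing gives no bond.

On to the energies. OrbMol v2 approximates ωB97M-V/def2-TZVPD, and a small network taught at this level on like steps corrected its electronic energies. All three points were computed with paired spins, as a singlet. The measure is gas-phase electronic energy, from the starting form. The hydride shift takes a barrier of 10.1 kcal/mol. The barrier starts from one conformer and arrangement of the partners, and a lower one is not ruled out. The end lies 7.8 kcal/mol above the start. This is one step of the cycle, from a complex treated as formed. In one direction, forward or back, the barrier is near the method's error. Electronic energies include no zero-point energy, and a hydrogen moves in this step.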